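The reactant in `C[C:6]1=[C:9](c2ccc([N+](=O)[O-])cc2)[CH2:3][CH:5]=[CH:10][CH2:8]1>>C[c:6]1[c:9](-c2ccc([N+](=O)[O-])cc2)[cH:3][cH:5][cH:10][cH:8]1.[H][H]` carries two groups on its six-membered carbon ring: a methyl group on C6 and a nitrophenyl group on C9, with the nitro group para to C9 on that aryl ring. These two ring carbons are joined by the ring double bond C9-C6. The other ring double bond is C10-C5, and C10 and C5 each carry one hydrogen. The two remaining ring atoms, C3 and C8, are methylene carbons, each with two hydrogens and no other group. C3 has the aryl-bearing C9 on one side and C5 on the other; C8 has the methyl-bearing C6 on one side and C10 on the other. Two atoms separate C3 from C8 along either route round the ring: C9 and C6 on one route, C5 and C10 on the other. The step drawn here, read from left to right, is a loss of dihydrogen from a cyclohexa-1,4-diene to an arene. Of the four hydrogens on the two methylene carbons, two take part: H3 on C3 and H8 on C8. The H3-C3 bond breaks, the C8-H8 bond breaks, and H3 and H8 join in the H3-H8 bond, the one new bond of the step. That bond makes the other product, the dihydrogen molecule. C3 and C8 each keep one hydrogen, and in the product C3, C5, C10 and C8 each carry one hydrogen. No bond of the ring breaks, and the ring keeps all six of its carbon atoms. The ring bonds change in kind: C3-C9, C3-C5, C6-C8 and C8-C10, single bonds in the reactant, and C9-C6 and C10-C5, double bonds there, all become bonds of the arene ring of the product. The methyl group stays on C6 and the nitrophenyl group stays on C9, so the product has the two groups on neighbouring ring carbons, and the bond from C9 to the nitrophenyl group now joins two arene rings. At B3LYP-D3(BJ)/def2-SVP in the gas phase: electronic energies, counted from the minimum at the reactant end of the path; a bond's progress is the share made of its change in Wiberg bond order between the path's two ends. The step has a barrier of 45.6 kcal/mol and a reaction energy of -2.3 kcal/mol. The saddle point has H3-H8 at 1.02 Å (bond order 0.43), H3-C3 at 1.51 Å (bond order 0.45) and C8-H8 at 1.51 Å (bond order 0.45). There the three forming and breaking bonds have come 49% of their way on the mean; in its class, 45 steps computed alike, the median is 47% and eight of ten lie between 46% and 48%: this step lies at the upper edge of that span, within a point of its end. Of these steps the half with a reaction energy of -3.4 kcal/mol or under has its saddle points at a median of 46%, the other half at 48%: in this class the bonds have come less far at the saddle points of the more downhill steps; this step is of the less downhill half. Beside two other classes computed alike, from the most downhill on, each with its median reaction energy and the median of how far the bonds have come at its saddle points: 205 steps of the kind a 1,3-dipolar cycloaddition of a nitrile sulfide to an alkyne: -75.4 kcal/mol, 18%; 162 steps of the kind a [3,3]-sigmatropic rearrangement of an allylic cyanate or thiocyanate to an isocyanate or isothiocyanate: -29.8 kcal/mol, 38%; this step's own class, 45 steps: -3.4 kcal/mol, 47%. Within one point of the median of this step's class: there lie eight of ten or more of its steps, and so much a next step of the class has to allow for; less far the more downhill that next step is.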